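`CC(C[CH2:3][NH2:7])[CH:2]=[O:9]`

Four bonds carry the change in this step. C2-H3 forms and O9-H7 forms, while C3-H3 breaks and N7-H7 breaks. The starting molecule, `CC(C[CH2:3][NH2:7])[CH:2]=[O:9]`, holds an aldehyde group at one end of a short carbon chain and a primary amine at the other. C3 is the methylene carbon bonded to N7, and C2 is the aldehyde carbon bonded to O9. One hydrogen leaves C3 for C2 and another leaves N7 for O9, all within a single molecule. In the drawn structures C3-N7 rises to a double bond, and C2-O9 drops to a single bond. The product, `[H]/[N:7]=[CH:3]/CC(C)[CH2:2][OH:9]`, is thus an imine at one end and a primary alcohol at the other. The whole transformation reads `CC(C[CH2:3][NH2:7])[CH:2]=[O:9]>>[H]/[N:7]=[CH:3]/CC(C)[CH2:2][OH:9]`. At the saddle point the reacting atoms form a ring of six atoms, made up of C2, H3, C3, N7, H7 and O9.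

The saddle point and the minima on both sides of it were optimised at B3LYP-D3(BJ)/def2-SVP, and every other level enters as a single point on those geometries. Two questions are then open. How high is the climb at the level of the geometries? How does that number move when the functional and the basis set are changed?

On conventions, what follows is electronic energy at B3LYP-D3(BJ)/def2-SVP in the gas phase wherever nothing else is named, with each barrier counted from the minimum at the reactant end of the path. For the transfer of the two hydrogens the calculation gives a barrier of 39.1 kcal/mol in electronic energy above the minimum at the reactant end of the path at B3LYP-D3(BJ)/def2-SVP in the gas phase. Across the step it gives a reaction energy of 1.6 kcal/mol in electronic energy between the minima at the two ends of the path at B3LYP-D3(BJ)/def2-SVP in the gas phase.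

The first of the two other functionals yields a barrier of 44.3 kcal/mol in electronic energy above the minimum at the reactant end of the path at M06-2X/def2-TZVP//B3LYP-D3(BJ)/def2-SVP in the gas phase. Set against the starting value, going from B3LYP-D3(BJ)/def2-SVP to M06-2X/def2-TZVP//B3LYP-D3(BJ)/def2-SVP, in electronic energy in the gas phase, raises the barrier, counted from the minimum at the reactant end of the path, by 5.2 kcal/mol. For the two ends of the path the same functional gives a reaction energy of 0.6 kcal/mol in electronic energy between the minima at the two ends of the path at M06-2X/def2-TZVP//B3LYP-D3(BJ)/def2-SVP in the gas phase.

The second functional yields a barrier of 43.9 kcal/mol in electronic energy above the minimum at the reactant end of the path at ωB97M-V/def2-TZVP//B3LYP-D3(BJ)/def2-SVP in the gas phase. Here going from B3LYP-D3(BJ)/def2-SVP to ωB97M-V/def2-TZVP//B3LYP-D3(BJ)/def2-SVP, in electronic energy in the gas phase, raises the barrier, counted from the minimum at the reactant end of the path, by 4.9 kcal/mol. Its value across the step is a reaction energy of 1.8 kcal/mol in electronic energy between the minima at the two ends of the path at ωB97M-V/def2-TZVP//B3LYP-D3(BJ)/def2-SVP in the gas phase.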